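On the left of `CC(C)/[C:1](C)=[S+:5]/[O-:4].COC(=O)[CH:9]=[CH2:8]>>COC(=O)[C@@H:9]1[O:4][S:5][C@@:1](C)(C(C)C)[CH2:8]1`, C1 of the sulfine carries a methyl group and an isopropyl group and is doubly bonded to S5, and S5 in turn carries O4, with a positive charge drawn on S5 and a negative charge on O4. The step drawn here, read from left to right, is a 1,3-dipolar cycloaddition of a sulfine (a thiocarbonyl oxide) to an alkene.

The alkene partner is methyl acrylate. Its C9 bears one hydrogen and the methyl ester group, attached through the ester's carbonyl carbon, while C8 is the methylene end of the double bond and bears only its two hydrogens. C1 bears no hydrogen at all, and the branching carbon of the isopropyl group stands directly on it.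

Two bonds form. C1-C8 joins the sulfine carbon to the methylene end of the alkene, and O4-C9 joins the sulfine oxygen to the alkene carbon that bears the ester group. C1-S5 drops to a single bond, and C8-C9 drops to a single bond. S5-O4 is drawn as a single bond on both sides of the arrow, and S5 gains no new neighbour. The positive and negative charges of the sulfine are absent from the drawn product.

What is new in the product is a saturated ring of five atoms, running C1, C8, C9, O4, S5. C1 now bears the methyl group, the isopropyl group, S5 and C8. C9 now bears its hydrogen, the ester group, O4 and C8. Both C1 and C9 are drawn as stereocentres.

Gas phase, electronic energies, barriers from the separated molecules; the geometries come from B3LYP-D3(BJ)/def2-SVP. The path computed for this step runs through the exo saddle point. This step's barrier reads 21.8 kcal/mol at M06-2X/def2-TZVP and 22.0 kcal/mol at ωB97M-V/def2-TZVP, a move by +0.2 kcal/mol. Among the 423 steps of its class computed alike the median move is +0.3 kcal/mol; between -0.3 kcal/mol and +0.8 kcal/mol lie eight of ten: this step lies inside that span. The class's median move, +0.3 kcal/mol, is small: what counts on a next step of this class computed alike is the allowance: the barrier at M06-2X/def2-TZVP with the median added came within 0.6 kcal/mol of the barrier at ωB97M-V/def2-TZVP in eight of ten or more of these steps. Held against this step: the sum, 22.1 kcal/mol, lies 0.1 kcal/mol from the barrier at ωB97M-V/def2-TZVP, 22.0 kcal/mol: inside the allowance.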